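Notes for later, the step I am working through: `COc1cccc([SiH2:1][N:3](C)[C:4](C)=[O:2])c1>>COc1cccc([SiH2:1][O:2]/[C:4](C)=[N:3]/C)c1`.

The forecaster thought of Si1 sliding across the amide unit from N3 to O2 in a single move. As drawn, from left to right, this step is a 1,3-shift of a silyl group from nitrogen to oxygen.

What the drawing itself gives me: Si1 carries two hydrogens and an aryl ring, and that ring has a methoxy group meta to silicon. N3 carries a methyl group and is bonded to C4, which carries a methyl group of its own and is double-bonded to O2. Going across, the Si1-O2 bond forms and the Si1-N3 bond breaks. C4-O2 drops to a single bond, and N3-C4 rises to a double bond.

Back to the forecaster, who saw nothing beyond such structures. The forecaster pictured Si1 bridged between N3 and O2 at the saddle point. Silicon was thought to tolerate such bridging well. The forecaster reasoned that the two small hydrogens would leave silicon open to attack by O2, and that the aryl ring could take up some of the extra electron density. The forecaster judged the methoxy group too remote to do much. The forecaster assumed that the methyl on C4 would be a spectator, and that the methyl on N3 would ease the departure of silicon a little. It expected these substituents to help the shift along. It reasoned its way to one figure for the barrier.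

The forecaster argued that the two ends should be fairly balanced, with amide stabilisation on the nitrogen side against the stronger silicon-oxygen bond on the oxygen side. The transition state should then sit near the middle of the path. The forecaster expected both silicon bonds to be stretched beyond their normal lengths at that point, with both still partly bonded.

Now the calculation, beginning with the bond that has to go. The optimised structure starts from Si1-N3 at 1.80 Å at the reactant end of the path. The saddle point stretches this bond to Si1-N3 at 2.04 Å at the transition state. The forecast of 2.05 Å for Si1-N3 was 0.01 Å too long, which counts as a hit.

What about the new bond to oxygen? The saddle point has Si1-O2 at 1.91 Å. The forecast of 1.95 Å for Si1-O2 was 0.04 Å too long, which counts as a hit. Next comes Si1-O2 at 1.72 Å at the product end of the path.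

Along the whole reaction coordinate, the path runs in two stages through a single transition state, with no minimum between them. The saddle point carries a single imaginary frequency of 212i cm-1. Si1-N3 makes up 53% of the stretching of the two forming and breaking bonds in the imaginary mode, and Si1-O2 makes up 47% of the stretching of the two forming and breaking bonds in the imaginary mode.

How far have the bonds come at that point? A convention to keep in mind here: charges are IAO charges and bond orders are Wiberg bond orders in the IAO basis. The two silicon bonds stand at an Si1-O2 bond order of 0.46 at the transition state and an Si1-N3 bond order of 0.44. Inside the amide unit the same structure has an N3-C4 bond order of 1.56 and a C4-O2 bond order of 1.26.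

Charges on the three atoms of the shift begin with Si1 with a charge of 0.88 e at the reactant end of the path, N3 with a charge of -0.43 e and O2 with a charge of -0.49 e. Next come Si1 with a charge of 0.92 e at the transition state, N3 with a charge of -0.34 e and O2 with a charge of -0.54 e.

Now progress along the path, bond by bond. Si1-O2 has made 62% of its change in bond order, and Si1-N3 has made 48% of its change in bond order. The two forming and breaking bonds have made 55% of their change in bond order on average. The blind forecast that the transition state would be central holds: the transition state is central.

Last question: how high is the climb? Unless something else is named, an energy here is an electronic energy at B3LYP-D3(BJ)/def2-SVP in the gas phase and a barrier is counted from the minimum at the reactant end of the path. I put the effect of the medium down straight away. The barrier, counted from the reactant at its lowest located minimum, falls by 1.5 kcal/mol on the way from the gas phase into the SMD (solvation model based on density) continuum model of acetonitrile, at B3LYP-D3(BJ)/def2-SVP, in electronic energy. The barrier, counted from the reactant at its lowest located minimum, moves by 0.6 kcal/mol on the way from the gas phase into the SMD (solvation model based on density) continuum model of toluene, at B3LYP-D3(BJ)/def2-SVP, in electronic energy: the two values count as about the same.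

Then the gas-phase values on the same geometries. One of them is a barrier of 13.0 kcal/mol at B3LYP-D3(BJ)/6-31G(d)//B3LYP-D3(BJ)/def2-SVP in the gas phase, in electronic energy, above the minimum at the reactant end of the path. Another is a barrier of 13.2 kcal/mol at B3LYP-D3(BJ)/def2-TZVP//B3LYP-D3(BJ)/def2-SVP in the gas phase, in electronic energy, above the minimum at the reactant end of the path. A third is a barrier of 15.2 kcal/mol at M06-2X/6-311+G(d,p)//B3LYP-D3(BJ)/def2-SVP in the gas phase, in electronic energy, above the minimum at the reactant end of the path. The reference value for these notes is a barrier of 14.0 kcal/mol at B3LYP-D3(BJ)/def2-SVP in the gas phase, in electronic energy, above the minimum at the reactant end of the path. The blind forecast of 22.0 kcal/mol for the barrier in electronic energy above the minimum at the reactant end of the path at B3LYP-D3(BJ)/def2-SVP in the gas phase was 8.0 kcal/mol too high.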